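Notes to self: one saddle point, several levels. As drawn: `COC[N+:7]([BH-:5](C)C)=[CH2:3]>>COC[N:7]([B:5](C)C)[CH3:3]`. On the left, N7 carries three groups: the methoxymethyl group, the methylene end C3 through a double bond, and B5. B5 in turn holds two methyl groups and H5, and the drawing puts a formal plus on N7 and a formal minus on B5. On the right both charges are gone, C3 has become a methyl group on N7, and B5 has its two methyl groups and N7 as its three neighbours. So H5-C3 forms, B5-H5 breaks, and C3-N7 drops to a single bond. As drawn, from left to right, this step is a hydride shift from boron to carbon in the Lewis adduct of a borane and an imine. The step starts from the Lewis adduct of the borane and the imine, and the B-N bond stays; the saddle point and the path are computed here for that adduct alone, in the gas phase.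

The saddle point and the minima on both sides were optimised at B3LYP-D3(BJ)/def2-SVP; every other level below is a single point on those geometries. What do I want to pin down? How high is the barrier at that level? What does the reaction energy come to there? And how far does each number differ at the other levels?

Convention for everything below: what follows is electronic energy at B3LYP-D3(BJ)/def2-SVP in the gas phase, with each barrier counted from the reactant at its lowest located minimum, wherever nothing else is named. For H5 to pass from B5 to C3, the calculation finds a 28.7 kcal/mol barrier at B3LYP-D3(BJ)/def2-SVP in the gas phase, in electronic energy, above the reactant at its lowest located minimum. The product end of the path comes in with a reaction energy of -36.9 kcal/mol at B3LYP-D3(BJ)/def2-SVP in the gas phase, in electronic energy, between the reactant and the product, each at its lowest located minimum.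

Now the single points, family by family, with the basis sets inside each family. The first single point opens the list. The step here carries a 28.3 kcal/mol barrier at B3LYP/6-31G(d)//B3LYP-D3(BJ)/def2-SVP in the gas phase, in electronic energy, above the reactant at its lowest located minimum. Its product end comes with a reaction energy of -36.6 kcal/mol at B3LYP/6-31G(d)//B3LYP-D3(BJ)/def2-SVP in the gas phase, in electronic energy, between the reactant and the product, each at its lowest located minimum. Set beside the geometry's own level, in electronic energy in the gas phase, the change from B3LYP-D3(BJ)/def2-SVP to B3LYP/6-31G(d)//B3LYP-D3(BJ)/def2-SVP moves the barrier, counted from the reactant at its lowest located minimum, by 0.4 kcal/mol: the two values count as about the same.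

Next stop is the second single point, with the basis set unchanged. On this one the calculation has a 28.8 kcal/mol barrier at B3LYP-D3(BJ)/6-31G(d)//B3LYP-D3(BJ)/def2-SVP in the gas phase, in electronic energy, above the reactant at its lowest located minimum. For the whole step it lists a reaction energy of -36.2 kcal/mol at B3LYP-D3(BJ)/6-31G(d)//B3LYP-D3(BJ)/def2-SVP in the gas phase, in electronic energy, between the reactant and the product, each at its lowest located minimum. Checking the shift, in electronic energy in the gas phase, the change from B3LYP-D3(BJ)/def2-SVP to B3LYP-D3(BJ)/6-31G(d)//B3LYP-D3(BJ)/def2-SVP moves the barrier, counted from the reactant at its lowest located minimum, by 0.1 kcal/mol: the two values count as about the same.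

Then a different family. The saddle point now stands at a 29.7 kcal/mol barrier at M06-2X/6-31G(d)//B3LYP-D3(BJ)/def2-SVP in the gas phase, in electronic energy, above the reactant at its lowest located minimum. The step as a whole comes to a reaction energy of -37.2 kcal/mol at M06-2X/6-31G(d)//B3LYP-D3(BJ)/def2-SVP in the gas phase, in electronic energy, between the reactant and the product, each at its lowest located minimum. Once again against the geometry's own level, in electronic energy in the gas phase, the change from B3LYP-D3(BJ)/def2-SVP to M06-2X/6-31G(d)//B3LYP-D3(BJ)/def2-SVP moves the barrier, counted from the reactant at its lowest located minimum, by 1.0 kcal/mol: the two values count as about the same.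

The last family comes with two basis sets. Its first single point yields a 28.9 kcal/mol barrier at ωB97X-D/def2-SVP//B3LYP-D3(BJ)/def2-SVP in the gas phase, in electronic energy, above the reactant at its lowest located minimum. The product end sits at a reaction energy of -39.4 kcal/mol at ωB97X-D/def2-SVP//B3LYP-D3(BJ)/def2-SVP in the gas phase, in electronic energy, between the reactant and the product, each at its lowest located minimum. For the shift, in electronic energy in the gas phase, the change from B3LYP-D3(BJ)/def2-SVP to ωB97X-D/def2-SVP//B3LYP-D3(BJ)/def2-SVP moves the barrier, counted from the reactant at its lowest located minimum, by 0.2 kcal/mol: the two values count as about the same.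

Finally, the second basis set of that family. This single point yields a 28.5 kcal/mol barrier at ωB97X-D/def2-TZVP//B3LYP-D3(BJ)/def2-SVP in the gas phase, in electronic energy, above the reactant at its lowest located minimum. Across the step it comes to a reaction energy of -38.1 kcal/mol at ωB97X-D/def2-TZVP//B3LYP-D3(BJ)/def2-SVP in the gas phase, in electronic energy, between the reactant and the product, each at its lowest located minimum. And the shift to close the list: in electronic energy in the gas phase, the change from B3LYP-D3(BJ)/def2-SVP to ωB97X-D/def2-TZVP//B3LYP-D3(BJ)/def2-SVP moves the barrier, counted from the reactant at its lowest located minimum, by 0.2 kcal/mol: the two values count as about the same.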